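The forecaster could see the drawn structures, the list of bonds that change, and the method to be used; it could see no energy, no length and no bond order from the calculation. As to the names used below, partner A is `[H]/N=C1/[NH:3][CH:9]1C`, which bears H9, N3, H3 and C9, and partner B is `[CH2:8]=[N:6]C`, which bears N6 and C8. Partner A is a three-membered ring made of N3, C9 and a third carbon that carries an exocyclic imine group; C9 bears a methyl group and H9, and N3 bears H3. Partner B is an open imine with a methyl group on N6 and a methylene end at C8. In the step H3-N3 breaks and C8-H3 forms, while H9-C9 breaks and N6-H9 forms. The products as drawn are `[H]/N=c1/nc1C` and `CNC`. The reacting atoms form a ring of six atoms at the transition state.

From these structures the forecaster pictured a double transfer of hydrogen in which the ring gives two hydrogens to the imine. It reasoned that both hydrogens would move within the same transition state. The forecaster thought that the hydrogen on nitrogen would run somewhat in front of the hydrogen on carbon, because the bond from nitrogen to hydrogen should be the more polar one and the receiving carbon should be the more electrophilic end of the imine. The forecaster argued that the new double bond in the small ring would gain some delocalisation with the exocyclic imine, and that this gain would partly offset the cost of placing a double bond there. The barrier was expected to be ordinary for a double hydrogen transfer to an imine. For the geometry the forecaster expected H9-C9 to be clearly stretched, and it expected H3-N3 to be stretched a little less in relative terms. The forecaster reasoned that the breaking bonds would be about midway through their change and that the energy change of the step would be small, so the transition state should lie in the middle of the path.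

The geometry of the saddle point comes next. For the bond from nitrogen, the optimised structures have H3-N3 at 1.04 Å at the reactant end of the path and H3-N3 at 1.17 Å at the transition state. On this distance, the forecast of 1.25 Å for H3-N3 is 0.08 Å longer than the calculated value and counts as a hit. The bond from carbon starts with H9-C9 at 1.10 Å at the reactant end of the path, and the saddle point has H9-C9 at 1.59 Å at the transition state. The forecast of 1.35 Å for H9-C9 is 0.24 Å shorter than the calculated value. The two new bonds appear there as C8-H3 at 1.51 Å and N6-H9 at 1.13 Å.

How far each bond has come is a question for the bond orders; the charges are IAO charges and the bond orders are of Wiberg's kind, in the IAO basis, at B3LYP-D3(BJ)/def2-SVP. For the pair around H9, H9-C9 has made 74% of its change in bond order at the transition state, and N6-H9 has made 72% of its change in bond order. For the pair around H3, H3-N3 has made 24% of its change in bond order, and C8-H3 has made 32% of its change in bond order. Over the whole set, the four forming and breaking bonds have made 51% of their change in bond order on average. Regarding the place of the saddle point on the path, the blind forecast that the transition state would be central holds: this is a central transition state.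

The height of the step remains, and a convention is needed for it: barriers are counted from the complex of the two partners; unless something else is named they are given in electronic energy, in the gas phase, at ωB97M-V/def2-TZVP//B3LYP-D3(BJ)/def2-SVP. The calculation finds a barrier of 53.8 kcal/mol in electronic energy above the complex of the two partners at ωB97M-V/def2-TZVP//B3LYP-D3(BJ)/def2-SVP in the gas phase. Against that number, the blind forecast of 32.0 kcal/mol for the barrier in electronic energy above the complex of the two partners at ωB97M-V/def2-TZVP//B3LYP-D3(BJ)/def2-SVP in the gas phase lies 21.8 kcal/mol under the calculated value.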